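`C/[N:5]=[C:7](\[S:3]C(F)(F)F)[C:4](C)=[C:2]=O`

A first look at the structures fixes on the sulfur atom S3: `C/[N:5]=[C:7](\[S:3]C(F)(F)F)[C:4](C)=[C:2]=O>>C[N:5]=[C:7]=[C:4](C)[C:2](=O)[S:3]C(F)(F)F`. The step drawn here, read from left to right, is a 1,3-shift that turns an imidoylketene into an oxoketenimine. In the drawing S3-C7 breaks and S3-C2 forms, while C7-C4 rises to a double bond and C4-C2 drops to a single bond; S3 keeps its trifluoromethyl group throughout, and C4 keeps its methyl group.

The forecaster pictured a cyclic array of S3, C7, C4 and C2 at the saddle point. It reasoned that a lone pair on S3 could take up the new bond to C2 as the old bond to C7 is released. The forecaster judged the ketene carbon C2 to be strongly electrophilic, and it thought this would help the incoming sulfur. The trifluoromethyl group was thought to drain electron density from S3 and should make it a weaker nucleophile. The nitrogen lone pair should aid departure by pushing electron density toward C7. The forecaster concluded that the electrophilic ketene carbon would pull the barrier down and that the electron-poor sulfur would push it up. The forecaster expected a release of energy overall, since a thioester carbonyl should be much more stable than a ketene and the ketenimine should cost less. It reasoned that the transition state should therefore not be late. The forecaster pictured S3 bonded about equally to both carbons at the saddle point, and it judged the transition state central. The forecaster expected S3-C2 to be slightly longer than S3-C7, with both stretched beyond a normal carbon-sulfur single bond.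

The calculation now takes over, and the height of the climb comes before the geometry. Barriers are counted from the reactant at its lowest located minimum; unless something else is named they are given in electronic energy, in the gas phase, at ωB97M-V/def2-TZVP//B3LYP-D3(BJ)/def2-SVP. The path runs in one stage. On the geometries optimised at B3LYP-D3(BJ)/def2-SVP, the saddle point's and those of the minima on both sides, the barrier in electronic energy above the reactant at its lowest located minimum in the gas phase comes to 11.8 kcal/mol at B3LYP-D3(BJ)/def2-SVP, 17.7 kcal/mol at M06-2X/6-31G(d), 12.6 kcal/mol at PBE0-D3(BJ)/def2-TZVP, 15.9 kcal/mol at ωB97X-D/6-311+G(d,p) and 17.5 kcal/mol at ωB97M-V/def2-TZVP. The blind forecast of 29.0 kcal/mol for the barrier in electronic energy above the reactant at its lowest located minimum at ωB97M-V/def2-TZVP//B3LYP-D3(BJ)/def2-SVP in the gas phase came out 11.5 kcal/mol too high.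

Next comes the effect of a continuum medium. Going from the gas phase to the SMD (solvation model based on density) continuum model of acetonitrile at B3LYP-D3(BJ)/def2-SVP, in electronic energy, lowers the barrier, counted from the reactant at its lowest located minimum, by 1.1 kcal/mol. Going from the gas phase to the SMD (solvation model based on density) continuum model of toluene at B3LYP-D3(BJ)/def2-SVP, in electronic energy, moves the barrier, counted from the reactant at its lowest located minimum, by 0.7 kcal/mol, which counts as about the same.

The geometry begins with the bond that sulfur gives up. The optimised structures have an S3-C7 distance of 1.87 Å at the reactant end of the path and an S3-C7 distance of 2.30 Å at the transition state. Regarding this distance, the forecast of 2.15 Å for S3-C7 came out 0.15 Å too short, which counts as a hit. At the other carbon, the saddle point has an S3-C2 distance of 2.18 Å. The forecast of 2.30 Å for S3-C2 came out 0.12 Å too long, which counts as a hit. The guess that S3-C2 would be slightly longer than S3-C7 does not hold, however: at the saddle point it is the shorter of the two. The path ends with an S3-C2 distance of 1.91 Å at the product end of the path.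

Bond orders and charges describe the same saddle point in electronic terms. By bond order is meant the Wiberg bond order in the IAO basis, by charge the IAO charge, at B3LYP-D3(BJ)/def2-SVP. The two bonds to sulfur stand at a bond order of 0.52 for S3-C2 at the transition state and a bond order of 0.40 for S3-C7. Along the remaining backbone the saddle point has a bond order of 1.26 for C7-C4, a bond order of 1.35 for C4-C2 and a bond order of 2.12 for N5-C7.

Three atoms can be followed from the reactant end to the saddle point. The calculation places a charge of 0.05 e on S3 at the reactant end of the path and a charge of -0.02 e on S3 at the transition state. For the carbon that sulfur leaves, it has a charge of 0.07 e on C7 at the reactant end of the path and a charge of 0.22 e on C7 at the transition state. The ketene carbon carries a charge of 0.44 e on C2 at the reactant end of the path and a charge of 0.35 e on C2 at the transition state.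

How far the two sulfur bonds have come is a separate question. S3-C2 has made 60% of its change in bond order, and S3-C7 has made 56% of its change in bond order. The two forming and breaking bonds have made 58% of their change in bond order on average, with a synchronicity of 0.97 at the transition state. The blind forecast that the transition state would be central holds: the saddle point is central.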